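Look at the ring with me, with nothing but the drawing in hand. The reactant is `N#Cc1ccc([C@@H:1]2[CH:4]=[CH:6][CH2:8][C:5](=O)[O:9]2)cc1`, a six-membered lactone that carries a cyano-substituted aryl group on C1. The products are the diene `[CH2:8]=[CH:6]/[CH:4]=[CH:1]/c1ccc(C#N)cc1` and carbon dioxide, `O=[C:5]=[O:9]`. In the drawing, C8-C5 breaks and C1-O9 breaks. C4-C1 rises to a double bond, C8-C6 rises to a double bond, C5-O9 rises to a double bond, and C6-C4 drops to a single bond.

What was the forecaster's first thought? The forecaster pictured six electrons moving round the ring in one motion, and it expected no intermediate on the way. The forecaster reasoned that the two breaking bonds should not be equally stretched at the top. The forecaster judged C1-O9 to be the weaker and more polarizable of the two. It reasoned that C1 is benzylic, so that positive character growing there could spread into the aryl ring. The forecaster thought that the cyano group would make this ring a poorer helper than a plain phenyl. It also reasoned that O9 would be drawn toward the linear departing fragment. The forecaster therefore expected C1-O9 to be stretched further and C8-C5 to stay closer to its starting length. For the barrier, the forecaster reasoned that two sigma bonds are given up for conjugation and a stable small molecule, and it expected a reaction close to neutral in enthalpy. The forecaster thought that steps of this kind should call for strong heating, and it guessed its barrier on those lines. With both bonds stretched and the new pi bonds only partly made, the transition state should sit about midway, the forecaster concluded.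

Now to the optimised structures. Where does the carbon-carbon bond start? The calculation has C8-C5 measuring 1.52 Å at the reactant end of the path, and then C8-C5 measuring 1.73 Å at the transition state. The forecast of 2.05 Å for C8-C5 was 0.32 Å too long. And the carbon-oxygen bond? You find C1-O9 measuring 1.43 Å at the reactant end of the path and C1-O9 measuring 2.20 Å at the transition state. On this second distance, the forecast of 2.30 Å for C1-O9 was 0.10 Å too long, which counts as a hit.

How high is the saddle point? A word on conventions before the energy: what follows is enthalpy at PBE0-D3(BJ)/def2-SVP on geometries from B3LYP-D3(BJ)/def2-SVP in the gas phase wherever nothing else is named, with each barrier counted from the reactant at its lowest located minimum. The computed climb is a barrier in enthalpy above the reactant at its lowest located minimum at PBE0-D3(BJ)/def2-SVP//B3LYP-D3(BJ)/def2-SVP in the gas phase that comes to 35.9 kcal/mol. The blind forecast of 40.0 kcal/mol for the barrier in enthalpy above the reactant at its lowest located minimum at PBE0-D3(BJ)/def2-SVP//B3LYP-D3(BJ)/def2-SVP in the gas phase was 4.1 kcal/mol too high.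

How far along the path does the saddle point lie? You need one definition here: by bond order is meant the Wiberg bond order in the IAO basis, by charge the IAO charge, at B3LYP-D3(BJ)/def2-SVP. Taken bond by bond, C8-C5 has covered 31% of the way to its product bond order at the transition state, while C1-O9 has covered 72% of the way to its product bond order. Over the pair, the two breaking bonds have made 52% of their change in bond order on average. As for the place of the saddle point, the blind forecast that the transition state would be central holds: this is a central transition state.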